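On the left of `c1([nH]c2ccc(/C(=N\OC[CH:3]=[CH2:9])N)cc2c1)-c1cccc(-c2c(O)cccc2)c1O.C1C(CCCC1)[C:2]#[N+:5][O-:6]>>C(O/N=C(\c1cc2c([nH]c(-c3cccc(-c4ccccc4O)c3O)c2)cc1)N)[C@H:3]1[CH2:9][C:2](C2CCCCC2)=[N:5][O:6]1`, C2 carries a cyclohexyl ring and is triple-bonded to N5, which bears O6. C3 is the inner carbon of a terminal alkene. It carries a methylene group tied through oxygen to the rest of the substrate, and C9 is the unsubstituted methylene carbon.

Which bonds have to change? This is a cycloaddition of a nitrile oxide to a terminal alkene. The two bonds C9-C2 and C3-O6 form, C9-C3 falls to a single bond, and C2-N5 falls to a double bond.

How far apart should the new bonds be at the saddle point? The forecaster reasoned that C9-C2 would be the shorter contact, because C2 should overlap well with the alkene and C9 should be easy to reach. The forecaster expected the oxygen end to stay farther away, partly because of the substituent at C3.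

What should the step cost? The forecaster reasoned that the main cost would be bending the nitrile oxide and partly breaking its pi bonding. It reasoned that the strong drive of the reaction would offset this cost. The forecaster expected some contact between the aromatic substrate and the cyclohexyl ring to bring the barrier down.

Now the calculation. The energies and coordinates were computed with OrbMol v2 (a neural network potential). The potential mimics ωB97M-V with def2-TZVPD. A small network taught on related steps at the potential's target DFT level corrected both geometries and energies. The measure is gas-phase electronic energy, from the separate molecules.

What does the transition state look like? The computed structure shows a C9-C2 distance of 2.18 Å and C3-O6 at 2.29 Å in the transition structure. The forecast of 2.22 Å for C9-C2 turned out 0.04 Å too long. For the oxygen end, the forecast of 2.40 Å for C3-O6 proved 0.11 Å too long. For comparison, the product has C9-C2 at 1.51 Å at the product end and a C3-O6 distance of 1.45 Å at the product end of the path.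

How far have the bonds changed at the transition state? Charges and Wiberg bond orders are from GFN2-xTB. The two new bonds show a bond order of 0.26 for C9-C2 at the saddle point and a bond order of 0.18 for C3-O6. The bonds present in the reactants carry a bond order of 1.70 for C9-C3, a bond order of 2.12 for C2-N5 and a bond order of 1.36 for N5-O6.

Which partner gives electrons? The substrate has given up electron density at the saddle point, and the cyclohexyl nitrile oxide has taken up electron density at the saddle point.

How high is the climb? The calculation gives a 5.5 kcal/mol barrier. The blind guess of 11.0 kcal/mol for the barrier was 5.5 kcal/mol too high. The path was traced from one initial conformer.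

How do the two sides compare? The computed step has an energy of reaction of -57.1 kcal/mol, between the separate, relaxed molecules of the two sides.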